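Let us put the step on the board: `COc1ccc([C:1]#[N+:2][N-:5]/[C:9](OC)=[N:4]/C)cc1>>COc1ccc(-[c:1]2[n:4](C)[c:9](OC)[n:5][n:2]2)cc1`. We read the left side atom by atom. C1 carries the para-methoxyphenyl ring, and it is the carbon of the triple bond to N2. N2 carries the formal positive charge, and N5 beside it carries the formal negative charge. N5 is bonded to C9, and C9 carries a methoxy group. C9 is joined to N4 by a double bond as drawn, and N4 carries a methyl group. So the chain runs C1, N2, N5, C9, N4, and its two ends are the atoms that meet. On the right the same five atoms stand in a five-membered ring, with the methyl group on N4 and the methoxy group on C9. C1-N4 is the new bond.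

The step drawn here, read from left to right, is a ring closure of an N-imidoyl nitrile imine to a 4H-1,2,4-triazole.

The saddle point of the step and the minima on both sides are optimised at B3LYP-D3(BJ)/def2-SVP in the gas phase, and every other level we take up is a single point on those same structures. How high is the barrier to closing C1-N4? What difference does each level make to that number, and what difference to the energy between the two ends of the path? Here the level is B3LYP-D3(BJ)/def2-SVP in the gas phase, energies are told in electronic energy and a barrier is measured from the minimum at the reactant end of the path, save where something else is named.

We take the single points one at a time. The first of them stands on another basis set, with the dispersion term left out. With B3LYP-D3(BJ)/def2-SVP as the reference, B3LYP/6-31G(d)//B3LYP-D3(BJ)/def2-SVP moves the barrier, counted from the minimum at the reactant end of the path, by no more than 0.4 kcal/mol, in electronic energy in the gas phase: the two values count as about the same. The next level is the same functional on the geometry's own basis set, with the dispersion term switched off. At B3LYP-D3(BJ)/def2-SVP, in electronic energy, the D3(BJ) dispersion term lowers the barrier, counted from the minimum at the reactant end of the path, by 1.5 kcal/mol. Now we restore the dispersion term and change the basis set alone. With B3LYP-D3(BJ)/def2-SVP as the reference, B3LYP-D3(BJ)/def2-TZVP//B3LYP-D3(BJ)/def2-SVP moves the barrier, counted from the minimum at the reactant end of the path, by no more than 0.1 kcal/mol, in electronic energy in the gas phase: the two values count as about the same. Back on the geometry's own basis set, we change the functional. With B3LYP-D3(BJ)/def2-SVP as the reference, PBE0-D3(BJ)/def2-SVP//B3LYP-D3(BJ)/def2-SVP moves the barrier, counted from the minimum at the reactant end of the path, by no more than 0.2 kcal/mol, in electronic energy in the gas phase: the two values count as about the same. The last level changes functional and basis set in one go. With B3LYP-D3(BJ)/def2-SVP as the reference, ωB97M-V/def2-TZVP//B3LYP-D3(BJ)/def2-SVP gives a barrier, counted from the minimum at the reactant end of the path, that is 1.2 kcal/mol lower, in electronic energy in the gas phase.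

Now the barriers themselves, in that same order, behind the value at the geometry's own level. Keeping the structures of the saddle point and of the minima on both sides as B3LYP-D3(BJ)/def2-SVP gave them, the barrier in electronic energy above the minimum at the reactant end of the path in the gas phase is 5.7 kcal/mol at B3LYP-D3(BJ)/def2-SVP, 6.1 kcal/mol at B3LYP/6-31G(d), 7.2 kcal/mol at B3LYP/def2-SVP, 5.6 kcal/mol at B3LYP-D3(BJ)/def2-TZVP, 5.9 kcal/mol at PBE0-D3(BJ)/def2-SVP and 4.5 kcal/mol at ωB97M-V/def2-TZVP.

We turn to the two ends of the path, the open chain on the left and the closed ring on the right. For that pair the calculation finds a reaction energy that comes to -50.1 kcal/mol in electronic energy between the minima at the two ends of the path at B3LYP-D3(BJ)/def2-SVP in the gas phase. The single points come in the order we have kept, and they start with a reaction energy that comes to -49.2 kcal/mol in electronic energy between the minima at the two ends of the path at B3LYP/6-31G(d)//B3LYP-D3(BJ)/def2-SVP in the gas phase and a reaction energy that comes to -47.3 kcal/mol in electronic energy between the minima at the two ends of the path at B3LYP/def2-SVP//B3LYP-D3(BJ)/def2-SVP in the gas phase. Next stand a reaction energy that comes to -48.2 kcal/mol in electronic energy between the minima at the two ends of the path at B3LYP-D3(BJ)/def2-TZVP//B3LYP-D3(BJ)/def2-SVP in the gas phase and a reaction energy that comes to -55.6 kcal/mol in electronic energy between the minima at the two ends of the path at PBE0-D3(BJ)/def2-SVP//B3LYP-D3(BJ)/def2-SVP in the gas phase. The series closes with a reaction energy that comes to -57.6 kcal/mol in electronic energy between the minima at the two ends of the path at ωB97M-V/def2-TZVP//B3LYP-D3(BJ)/def2-SVP in the gas phase.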